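The bonds to be made and broken can be read from `FC(F)[C:9]([CH:10]=[C:6]=[O:1])=[O:4].C[C:5](C(F)(F)F)=[O:2]>>C[C@@:5]1(C(F)(F)F)[O:4][C:9](C(F)F)=[CH:10][C:6](=[O:1])[O:2]1`: O4-C5 and C6-O2 are the new ones on the product side. As drawn, from left to right, this step is a [4+2] cycloaddition of an alpha-oxoketene with a carbonyl compound to a 1,3-dioxin-4-one. On the left stand two molecules. One is `[O:1]=[C:6]=[CH:10][C:9](=[O:4])C(F)F`, a chain of four carbons that ends in a difluoromethyl group. That group sits on the ketone carbon C9, whose oxygen is O4. C9 is bonded to C10, a carbon with one hydrogen, and C10 is double-bonded to the ketene carbon C6, which is double-bonded to O1. The other is the ketone `C[C:5](=[O:2])C(F)(F)F`: its carbonyl carbon C5 bears a methyl group and a trifluoromethyl group, and its oxygen is O2. On the right stands one molecule, `C[C@:5]1(C(F)(F)F)[O:2][C:6](=[O:1])[CH:10]=[C:9](C(F)F)[O:4]1`, with a six-membered ring made up of O4, C5, O2, C6, C10 and C9. O4-C5 ties the oxoketene's ketone oxygen to the carbonyl carbon of the partner, and C6-O2 ties the partner's oxygen to the ketene carbon. No atom leaves, and no pair of bonded atoms comes apart. What is lost is one bond from each of three double bonds: C5-O2 drops to a single bond, O4-C9 drops to a single bond, and C10-C6 drops to a single bond. C9-C10 rises to a double bond inside the ring. C6 carries O1 outside the ring as a carbonyl oxygen. C5 now bears four different groups, the methyl group, the trifluoromethyl group, O4 and O2, and the product is drawn as one mirror form at that centre. One set of geometries, optimised at B3LYP-D3(BJ)/def2-SVP, serves both levels; reaction energies are differences between the separate, relaxed molecules of the two sides; the energies are electronic, in the gas phase. This step's reaction energy reads -30.7 kcal/mol at M06-2X/def2-TZVP and -29.0 kcal/mol at ωB97M-V/def2-TZVP; the shift is +1.7 kcal/mol. Within the class, over 473 counted steps, shifts run from +1.2 kcal/mol to +2.5 kcal/mol in eight cases of ten, with a median of +1.9 kcal/mol; among those counted, this step lies inside that span. On a further step of the class, its reaction energy at M06-2X/def2-TZVP plus 1.9 kcal/mol stands for the one at ωB97M-V/def2-TZVP; the margin is 0.7 kcal/mol, as far as that span reaches from the median; what the margin covers is the shift's spread among the counted steps, not the error of either level. This step by the rule: -30.7 kcal/mol plus 1.9 kcal/mol comes to -28.8 kcal/mol, where ωB97M-V/def2-TZVP gives -29.0 kcal/mol, 0.2 kcal/mol away, inside the margin.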